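Let us start with what is drawn, and you can read a good deal from it. One partner is `FC(F)(F)[C:9]#[N+:3][O-:7]`. It has a chain of three reacting atoms: the carbon C9, the nitrogen N3 with a formal positive charge, and the oxygen O7 with a formal negative charge. A trifluoromethyl group sits on C9, and nothing but N3 is attached to O7. The other partner is `CS[CH:4]=[CH2:5]`. Its double bond joins C4 and C5. Which of the two carries the substituent? C4 does: the methylthio group is bonded there, while C5 is a plain methylene end.

Now look at the product, `CS[C@@H:4]1[O:7][N:3]=[C:9](C(F)(F)F)[CH2:5]1`. It holds a ring of five atoms, and you can trace it round: C4, O7, N3, C9, C5. Two bonds form to close it. C9-C5 forms between the carbon that bears the trifluoromethyl group and the methylene end. O7-C4 forms between the oxygen and the carbon that bears sulfur. Inside the partners, C9-N3 drops to a double bond, and C5-C4 drops to a single bond. At the transition state the reacting atoms form a ring of five atoms.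

That leaves you with open questions. How high is the barrier? Where on the path does the transition state lie? And do the two new bonds change side by side, or one and then the other?

Before any number, two conventions. On energies: unless something else is named, an energy here is an electronic energy at B3LYP-D3(BJ)/def2-SVP in the gas phase, and a barrier is counted from the complex of the two partners. On the bonds: the bond orders are of Wiberg's kind, in the IAO basis.

We walk from the reactant end. What is there to look at? The two gaps that have to close, carbon to carbon and oxygen to carbon. In the calculation, at 1% of the stretch of the path in which the bonds change the electronic energy at B3LYP-D3(BJ)/def2-SVP in the gas phase is 6.0 kcal/mol above the complex of the two partners, with C9-C5 at 2.54 Å (bond order 0.07), O7-C4 at 2.97 Å (0.04).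

Keep your eye on those same two distances, and ask where the top of the path is. As the computed path has it, the transition state comes at 22% of the stretch of the path in which the bonds change. How high is that top? The climb comes out as a 9.7 kcal/mol barrier in electronic energy above the complex of the two partners at B3LYP-D3(BJ)/def2-SVP in the gas phase. On the same geometries, the second method yields a 13.2 kcal/mol barrier in electronic energy above the complex of the two partners at ωB97M-V/def2-TZVP//B3LYP-D3(BJ)/def2-SVP in the gas phase.

Now go past the top, toward the middle of the stretch. Look again at each of the two contacts in turn, and at where the energy stands against the complex. There, at 51% of the stretch of the path in which the bonds change the electronic energy at B3LYP-D3(BJ)/def2-SVP in the gas phase is 4.2 kcal/mol below the complex of the two partners, with C9-C5 at 1.68 Å (bond order 0.81), O7-C4 at 2.49 Å (0.36).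

You have the lengths and the bond orders of both contacts at two places now, so read them against each other yourself. What remains is the question of sequence. Is there an order in which the two new bonds change? As for that, along the path C9-C5 changes before O7-C4.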